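In `c1ccc([C:9]#[N+:7][N-:8][C:6](c2ccco2)=[O:2])cc1>>c1ccc(-[c:9]2[o:2][c:6](-c3ccco3)[n:8][n:7]2)cc1`, a phenyl ring sits on C9 and a furan ring sits on C6, attached through the ring carbon next to the furan oxygen. The step drawn here, read from left to right, is a ring closure of an N-acyl nitrile imine to a 1,3,4-oxadiazole. The reactant is a single molecule, and every bond that changes lies within it. Its reacting atoms form an unbranched chain of five: C9, N7, N8, C6 and O2. C9 is triply bonded to N7, which carries a formal positive charge. N7 is singly bonded to N8, which carries a formal negative charge and has C6 as its other neighbour. C6 is a carbonyl carbon, doubly bonded to O2, and O2 is the end of the chain, with no further substituent. N7 and N8 bear neither hydrogen nor any group outside the chain, whereas C9 and C6 each bear one ring outside it. The two ends of the chain, C9 and O2, are unbonded in the reactant. The C9-O2 bond forms and closes the chain. The C6-O2 bond drops to a single bond, the N8-C6 bond rises to a double bond, and the C9-N7 bond drops to a double bond. The product is an isomer of the reactant, and what is new in it is a five-membered ring of one oxygen, two nitrogens and two carbons, with no formal charge on any atom. In that ring O2 bridges C9 and C6, C9 bears the phenyl ring, C6 bears the furan ring, and N7 and N8 are neighbours. Barriers from the reactant at its lowest located minimum, in electronic energy, in the gas phase, on geometries optimised at B3LYP-D3(BJ)/def2-SVP. The barrier of this step: 7.0 kcal/mol at B3LYP-D3(BJ)/def2-SVP; 5.6 kcal/mol at ωB97M-V/def2-TZVP; the move, -1.4 kcal/mol. The class's own record, 49 steps computed alike: a median move of -1.4 kcal/mol, eight of ten from -2.2 kcal/mol to -1.3 kcal/mol: this step lies inside that span. A next step of this class computed alike: its barrier at B3LYP-D3(BJ)/def2-SVP plus the class's median, give or take 0.8 kcal/mol, is what to expect at ωB97M-V/def2-TZVP: it held in eight of ten or more of these steps. For this step the sum is 5.6 kcal/mol and the barrier at ωB97M-V/def2-TZVP 5.6 kcal/mol: 0.0 kcal/mol apart, within the allowance; with nothing added the two barriers lie 1.4 kcal/mol apart; this step is itself among the 49 steps counted.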